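`COC[NH2+:6][BH3-:3].CC/[CH:4]=[N:2]/C`

A methoxymethyl group sits on N6 and an ethyl group on C4 in the reaction as drawn, `COC[NH2+:6][BH3-:3].CC/[CH:4]=[N:2]/C>>COC[NH:6][BH2:3].CC[CH2:4][NH:2]C`. As drawn, from left to right, this step is a transfer of two hydrogens from an amine borane to an imine. On the amine borane, N6 also bears H6 and one further hydrogen and is bonded to B3, which bears H3 and two further hydrogens; N6 carries the formal positive charge and B3 the formal negative charge. On the imine, C4 bears one hydrogen and is joined by a double bond to N2, which bears a methyl group. Four bonds to hydrogen change. The B3-H3 bond breaks and the H3-C4 bond forms. The H6-N6 bond breaks and the H6-N2 bond forms. C4-N2 drops to a single bond. In the products, C4 bears two hydrogens beside its ethyl group and N2 bears the former H6 beside its methyl group, while N6, now with one hydrogen, and B3, with two, carry no formal charge. The class here is one where two molecules meet at the saddle point; the barriers stand above the separated molecules, and B3LYP-D3(BJ)/def2-SVP, gas phase, supplied energies, geometries and harmonic frequencies. Vibrations keep half a quantum each even at absolute zero: the zero-point energy; its change on the way to the saddle point goes into the barrier. In electronic energy the barrier is 6.3 kcal/mol, with zero-point energy 4.7 kcal/mol: this step's correction comes to -1.6 kcal/mol. -1.4 kcal/mol is the median correction over 113 of the class's steps, and -1.9 kcal/mol to -0.8 kcal/mol holds four in five of them; the step told here lies inside that range. On a further step of the class take 1.4 kcal/mol off the electronic barrier and keep a margin of 0.6 kcal/mol: that held in at least four of five counted steps. Here: 4.9 kcal/mol with the median correction, 4.7 kcal/mol by the calculation: 0.2 kcal/mol apart, inside the margin. With the geometries unchanged, a better level, ωB97M-V/def2-TZVP, gives this step an electronic barrier of 13.8 kcal/mol.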